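Which bonds have to be made here, and which ones stay in place with a change of order? You can read that off the labels in `CC[C:2](C)=[N+:4]=[N-:6].FC(F)(F)[C:8]#[CH:9]>>CC[C@@:2]1(C)[N:4]=[N:6][CH:9]=[C:8]1C(F)(F)F`.

As drawn, from left to right, this step is a 1,3-dipolar cycloaddition of a diazo compound to an alkyne.

What are the two molecules? On the left stands the diazo compound. C2 is joined to N4 by a double bond, N4 is joined to N6 by another, and the chain ends at N6. The formal charges are plus on N4 and minus on N6. C2 has no hydrogen: it carries an ethyl group and a methyl group. The partner is an alkyne with the triple bond C8-C9. C8 bears the trifluoromethyl group and C9 bears one hydrogen, so the triple bond stands at the end of the molecule.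

Which atoms meet? Two bonds form. C2-C8 is a new bond from the substituted carbon of the diazo compound to the alkyne carbon with the trifluoromethyl group. N6-C9 is a new bond from the end nitrogen to the alkyne carbon with the hydrogen. Does anything break outright? As drawn, nothing does: every old neighbour stays joined. C2-N4 drops to a single bond, and C8-C9, a triple bond on the left, is drawn as a double bond on the right. Between N4 and N6 the drawing shows a double bond on both sides.

And at the saddle point? There the reacting atoms form a ring of five atoms.

What is new in the product? It has a closed ring through C2, C8, C9, N6 and N4, and it has no formal charges. C2 now bears four different neighbours: the ethyl group, the methyl group, C8 and N4.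

Counted from the separated molecules; in this class two molecules meet at the saddle point; all at B3LYP-D3(BJ)/def2-SVP, geometries and harmonic frequencies too, as ideal gases at 298.15 K and 1 atm each. From electronic to Gibbs free energy a barrier adds three changes: zero-point energy, thermal enthalpy, and entropy times minus the temperature. A correction of +13.3 kcal/mol leads from 2.2 kcal/mol in electronic energy to 15.5 kcal/mol in free energy. The entropy term alone comes to +12.7 kcal/mol: at the saddle point two molecules move as one unit, and free motion has turned into vibration. 227 reactions of the class are counted: their median correction is +12.8 kcal/mol, and four of five run from +11.6 kcal/mol to +14.4 kcal/mol; here it lies inside that range. What to try on a further reaction of the class: add 12.8 kcal/mol, allow a margin of 1.6 kcal/mol; at least four cases in five stayed inside that. Here: 2.2 kcal/mol plus 12.8 kcal/mol makes 15.0 kcal/mol, against 15.5 kcal/mol computed: 0.5 kcal/mol apart, inside the margin.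

How often such an estimate holds was counted on some computed cases of the class; for further cases it may hold less often.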